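`[Pd+:4]([c:1]1ccc(-n2c(cc(c2C)C(=O)O)C)cc1C(F)(F)F)(<-[P:5](C(C)(C)C)(C(C)(C)C)C(C)(C)C)<-[OH:3][B-:2](O)(O)[c:6]1ccc(F)cc1`

Start with the two aryl groups: the ring at C1, which carries a trifluoromethyl group and a pyrrole ring, is bonded to Pd4, and the fluorophenyl ring at C6 is bonded to B2. Here is the step: `[Pd+:4]([c:1]1ccc(-n2c(cc(c2C)C(=O)O)C)cc1C(F)(F)F)(<-[P:5](C(C)(C)C)(C(C)(C)C)C(C)(C)C)<-[OH:3][B-:2](O)(O)[c:6]1ccc(F)cc1>>[Pd:4]([c:1]1ccc(cc1C(F)(F)F)-n1c(c(C(=O)O)cc1C)C)([c:6]1ccc(cc1)F)(<-[OH:3][B:2](O)O)<-[P:5](C(C)(C)C)(C(C)(C)C)C(C)(C)C`. What kind of step is it? The change drawn is a transmetalation from a bound boronate. C6 leaves B2 for Pd4. A neural network potential named OrbMol v2 gave energies and geometries. Now read the atoms: Pd4 carries C1, P5 and O3, and B2 carries O3, two further hydroxyl groups and C6. P5 belongs to tri-tert-butylphosphine. C6 already touches Pd4 at the start, though the drawing shows no bond between the two. This is one step of the cycle, from a complex taken as formed.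

Seeing only the drawing, the forecaster took Pd4 for a cationic, T-shaped center, with the phosphine and the electron-poor aryl held cis and the boronate tied on through O3, trans to C1. The ring of palladium, oxygen, boron and carbon looked preformed, so the forecaster pictured a slide of the ipso carbon from boron to palladium, with little reorganization. The forecaster judged C6 a good nucleophile, its bond to the electron-rich boron weakened by the oxygens, and counted the trifluoromethyl group as a help in making palladium more electrophilic. Against this stood the need for C6 to end opposite the strongly donating phosphine and the cost of the strained ring, which together led the forecaster to a modest barrier. For the overall change, the forecaster saw B2 becoming a neutral trigonal boric acid, weakly held through O3, and reasoned that losing the charge separation was a strong gain in the gas phase, partly given back by the weak oxygen donor and the crowded cis aryls. The saddle point, the forecaster thought, lay early to middling, with the forming bond only slightly longer than its final value and the breaking bond clearly stretched.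

Now the calculation. Numbers mean gas-phase electronic energy, counted from the first minimum. The step takes a climb of 9.3 kcal/mol to the saddle point. The path was followed from one initial conformer. On the barrier the forecaster gave 10.0 kcal/mol, which is 0.7 kcal/mol too high. Where does it end? Counted from the start, the final form is 5.0 kcal/mol lower. The profile also holds a barrier of 14.3 kcal/mol for the way back. On end minus start the forecaster named -12.0 kcal/mol, which is 7.0 kcal/mol too low.

What about the bonds in play? Pd4-C6 is 2.33 Å in the starting form, 2.15 Å at the top of the barrier and 2.02 Å in the final form. On the forming bond at the transition state the forecaster offered 2.25 Å, which is 0.10 Å too long. C6-B2 is 1.66 Å in the starting form and 2.00 Å at the top of the barrier. The guess of 1.90 Å for the breaking bond at the transition state ended up 0.10 Å too short. And the bond that stays? Pd4-C1 keeps the value 1.98 Å from start to end. Where do the groups stand? Around Pd4, C6 faces P5 and O3 faces C1 at the top of the barrier. The angle C1-Pd4-O3 is 167° in the starting form, 163° at the top of the barrier and 163° in the final form. In the starting form Pd4-O3 is 2.13 Å, at the top of the barrier 2.18 Å. What happens at boron? The total of the angles between the oxygens at B2 reads 343° at the top of the barrier, against 330° in the starting form and 360° in the final form. B2-O3 moves from 1.54 Å through 1.47 Å at the top of the barrier to 1.40 Å. The potential approximates ωB97M-V in def2-TZVPD.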